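First look at the drawing: the forecaster thought of the azide on the pyrazine and of the ring nitrogen right beside it. The step as drawn is `c1cc(-c2cnc[c:4]([N:3]=[N+:5]=[N-:7])[n:9]2)ccn1>>c1cc(-c2cnc[c:4]3[n:3][n:5][n:7][n:9]23)ccn1`. As drawn, from left to right, this step is an azide-tetrazole ring closure.

Reading the structures before any number, for my own later use. The starting ring has six members, two of them nitrogens, and a pyridyl group sits on one of its carbons. The azide chain N3, N5, N7 hangs on C4, and N9 is the ring nitrogen bonded to C4. N9-N7 is the one bond drawn as forming. No bond is drawn as breaking. The product has a new five-membered ring fused to the old one. The atoms C4, N3, N5, N7 and N9 make up that new ring.

The forecaster reasoned that the lone pair on N9 would attack the terminal nitrogen N7. It reasoned that the azide would have to bend from its nearly straight shape toward N9, and that this bending would cost energy. It thought N7 would carry a partial negative charge, and that the incoming lone pair would meet some repulsion there. The forecaster argued that the other ring nitrogen would draw density away from N9 and make it a weaker nucleophile than a pyridine nitrogen. It expected the pyridyl group to withdraw further. The forecaster concluded that these effects should push the barrier up.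

The forecaster reasoned that N9 and N7 would start well apart in the reactant, and that the product would hold a normal single bond between them. The forecaster pictured the azide strongly bent at the transition state. The forecaster pictured the new bond there as long and only partly developed. The forecaster judged that the electronic reorganisation would be delocalized, and that the forming bond would lie between its separated and bonded lengths. The forecaster concluded that the transition state should be central.

Now the calculation, starting with the height of the climb. The level is PBE0-D3(BJ)/def2-TZVP//B3LYP-D3(BJ)/def2-SVP in the gas phase, the energies are given in electronic energy with zero-point energy and a barrier is counted from the minimum at the reactant end of the path, unless something else is named. The path runs in one stage. Two side checks on the medium come before the main heights. Going from the gas phase to the SMD (solvation model based on density) continuum model of toluene at B3LYP-D3(BJ)/def2-SVP, in electronic energy, lowers the barrier, counted from the reactant at its lowest located minimum, by 1.1 kcal/mol. Going from the gas phase to the SMD (solvation model based on density) continuum model of acetonitrile at B3LYP-D3(BJ)/def2-SVP, in electronic energy, lowers the barrier, counted from the reactant at its lowest located minimum, by 1.8 kcal/mol. How high is the saddle point across the functionals? On the geometries optimised at B3LYP-D3(BJ)/def2-SVP, the saddle point's and those of the minima on both sides, the barrier in electronic energy with zero-point energy above the minimum at the reactant end of the path in the gas phase comes to 21.4 kcal/mol at B3LYP-D3(BJ)/def2-SVP, 18.0 kcal/mol at B3LYP-D3(BJ)/6-31G(d), 23.8 kcal/mol at M06-2X/def2-TZVP, 21.4 kcal/mol at ωB97X-D/6-311+G(d,p) and 20.1 kcal/mol at PBE0-D3(BJ)/def2-TZVP. The blind forecast of 22.0 kcal/mol for the barrier in electronic energy with zero-point energy above the minimum at the reactant end of the path at PBE0-D3(BJ)/def2-TZVP//B3LYP-D3(BJ)/def2-SVP in the gas phase lies 1.9 kcal/mol over the calculated value and counts as a hit.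

Comparing the open azide with the closed ring, the calculation has a reaction energy of 0.1 kcal/mol in electronic energy with zero-point energy between the minima at the two ends of the path at PBE0-D3(BJ)/def2-TZVP//B3LYP-D3(BJ)/def2-SVP in the gas phase.

Now the geometry of the saddle point. How far apart are the two reacting nitrogens there? The optimised saddle point has an N9-N7 distance of 1.93 Å at the transition state. The forecast of 1.95 Å for N9-N7 is 0.02 Å longer than the calculated value and counts as a hit. For the closed ring, the optimised structure has an N9-N7 distance of 1.35 Å at the product end of the path.

Then the electronic side, with one definition to fix: the bond orders are of Wiberg's kind, in the IAO basis and the charges are IAO charges, at B3LYP-D3(BJ)/def2-SVP. How far have the bonds moved at the saddle point? The transition state carries an N9-N7 bond order of 0.50 at the transition state, a C4-N3 bond order of 1.22 and an N5-N7 bond order of 2.05. One charge goes beside its reactant value: the calculation has -0.30 e on N9 at the reactant end of the path and then -0.16 e on N9 at the transition state.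

The remaining question is how far along the path the saddle point stands. N9-N7 stands at 40% of its change in bond order. On its position: the blind forecast that the transition state would be central holds: the transition state is central.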